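I begin with the drawing: `C[C@H](C[S@+:3](c1ccccc1/N=C/c1c([O-])ccc2ccccc12)[O-:2])c1ccccc1.C(=C)[CH2:9][Br:6]>>C=C[CH2:9][O:2][S@+:3](C[C@@H](C)c1ccccc1)c1ccccc1/N=C/c1c([O-])ccc2ccccc12.[Br-:6]`. O2 sits on S3. O2 carries a formal negative charge and S3 a formal positive charge. S3 also bears a benzene ring and an open carbon chain. That benzene ring holds an imine nitrogen on the neighbouring ring carbon, and the imine leads on to a naphthalene ring whose oxygen carries a second formal negative charge. On the other partner, C9 bears Br6 on one side and the vinyl group on the other. As drawn, O2-C9 forms and C9-Br6 breaks. In the product S3 and O2 remain bonded, O2 carries the allyl group, and Br6 stands alone as bromide. The drawing shows a halide displacement at carbon by an anion.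

How high is the barrier of this step? Does one number answer that? What changes with the kind of energy? What changes with the zero? I take these in turn.

OrbMol v2 (a neural network potential) gave energies and geometries. I fix my convention: the scale is gas-phase electronic energy, from the separate molecules, save where noted. For this step the computation yields a 14.6 kcal/mol barrier in electronic energy above the separated molecules. The path was traced from one initial conformer.

I change the kind of energy now, from electronic straight to free energy. Treating low modes after Grimme means that each vibration's entropy lies between that of a harmonic oscillator and that of a free rotor, the softer the vibration the closer to the rotor, while zero-point energy and enthalpy stay harmonic. The saddle point then carries a 28.1 kcal/mol barrier in free energy (298 K and 1 atm, low modes treated after Grimme) above the separated molecules. I want the gap between the two kinds. On the scale of free energy, the barrier counted from the separate molecules stands 13.5 kcal/mol above its value in electronic energy.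

Now the zero. I have two: the separated molecules, and the two partners held together in one minimum. I go back to electronic energy and take the other zero. There the saddle point carries a 23.8 kcal/mol barrier in electronic energy above the partners' complex. I note the distance between the zeros: the electronic barrier is 9.2 kcal/mol higher from the complex of the two partners than from the separated molecules. I repeat the count for the other kind, and the saddle point carries a 24.7 kcal/mol barrier in free energy above the complex of both partners. The potential imitates ωB97M-V with def2-TZVPD.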